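`C[C:2](O)([OH:1])[CH:3](C)[CH:9]=[O:8]`

Which bonds have to be made and broken among O1, H1, O8, C2 and C3 is read from the reaction `C[C:2](O)([OH:1])[CH:3](C)[CH:9]=[O:8]>>C[C:2](O)=[O:1].C/[CH:3]=[CH:9]/[OH:8]`. The bonds that change in this step: a hydrogen-oxygen bond forms, a carbon-carbon bond breaks, a hydrogen-oxygen bond breaks, a carbon-carbon single bond becomes a double bond, a carbon-oxygen single bond becomes a double bond and a carbon-oxygen double bond becomes a single bond; the members of its class, steps that start from one molecule, drawn from two public data sets and recomputed here, share this pattern. The sorting looks at the changing bonds and at which of them share an atom, at nothing beyond in the molecule; the members hold up to 10 non-hydrogen atoms. The reactant is a single open-chain molecule, a geminal diol joined to an aldehyde. C2 bears a methyl group and two hydroxyl groups, one of them O1-H1, and is bonded to C3. C3 bears a methyl group and one hydrogen and links C2 to C9, the aldehyde carbon, which carries one hydrogen and the double bond to O8. The hydrogen H1 passes from O1 to the carbonyl oxygen: O1-H1 breaks and O8-H1 forms. C2-C3 breaks, which divides the carbon chain into two molecules. C2-O1 rises to a double bond, C9-C3 rises to a double bond, and C9-O8 drops to a single bond. At the saddle point the reacting atoms form a ring of six atoms: O1, C2, C3, C9, O8 and H1. What is new in the products is a carboxylic acid at C2, acetic acid, whose O1 bears no hydrogen, and an enol, in which C9 bears one hydrogen and the hydroxyl group O8-H1 while C3 bears the methyl group and one hydrogen. Gas phase, electronic energies, barriers from the minimum at the reactant end of the path; the geometries come from B3LYP-D3(BJ)/def2-SVP. This step's barrier reads 28.8 kcal/mol at B3LYP-D3(BJ)/def2-SVP and 35.2 kcal/mol at ωB97M-V/def2-TZVP, a move by +6.4 kcal/mol. The class's own record, 36 steps computed alike: a median move of +6.0 kcal/mol, eight of ten from +4.0 kcal/mol to +7.6 kcal/mol: this step lies inside that span. The barrier at ωB97M-V/def2-TZVP of a next step computed alike is estimated by its barrier at B3LYP-D3(BJ)/def2-SVP with the class's median added, give or take 2.0 kcal/mol: it held in eight of ten or more of these steps. If nothing is added, this step's barrier at B3LYP-D3(BJ)/def2-SVP is 6.4 kcal/mol off the one at ωB97M-V/def2-TZVP; once the median is added the distance is 0.4 kcal/mol (the sum: 34.8 kcal/mol): within the allowance. This step belongs to the 36 steps counted.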